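As someone who makes molecules, I look at the substituents on the reacting carbons before anything else. In `CC(=O)/[CH:2]=[N+:1](\C)[CH2-:8]`, C2 carries an acetyl group and one hydrogen, N1 carries a methyl group and the formal positive charge, and C8 is a plain methylene end with the formal negative charge. In `C[C:5](C)=[CH2:4]`, C5 carries two methyl groups and C4 is a plain methylene end. The drawing ends in `CC(=O)[C@H:2]1[N:1](C)[CH2:8][C:5](C)(C)[CH2:4]1`. Two bonds form, C2-C4 and C8-C5, and they close a five-membered ring that holds N1. The double bonds C4-C5 and C2-N1 each drop to a single bond. So the carbon with the two methyl groups ends up joined to C8, and the plain methylene end C4 ends up joined to the carbon with the acetyl group.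

As drawn, from left to right, this step is a 1,3-dipolar cycloaddition of an azomethine ylide to an alkene.

The saddle point between these two sides was optimised, along with the minima on both sides, at B3LYP-D3(BJ)/def2-SVP. Every other level here is a single point on those same geometries. At that saddle point the shape is s-cis: the oxygen of the carbonyl group on C2 stands on the same side of its bond to C2 as the double bond C2-N1.

What I want to know is plain. How high is this barrier at the level of the geometry? How far does that number differ at each other level, on the same structures, and in which direction? I take the shifts one level at a time, and the barriers themselves after that.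

Unless something else is named, an energy here is an electronic energy at B3LYP-D3(BJ)/def2-SVP in the gas phase and a barrier is counted from the separated molecules. For the first single point, with B3LYP-D3(BJ)/def2-SVP as the reference, PBE0-D3(BJ)/def2-SVP//B3LYP-D3(BJ)/def2-SVP gives a barrier, counted from the separated molecules, that is 1.3 kcal/mol lower, in electronic energy in the gas phase. For the second, with B3LYP-D3(BJ)/def2-SVP as the reference, PBE0-D3(BJ)/def2-TZVP//B3LYP-D3(BJ)/def2-SVP gives a barrier, counted from the separated molecules, that is 1.5 kcal/mol higher, in electronic energy in the gas phase. For the third, with B3LYP-D3(BJ)/def2-SVP as the reference, ωB97M-V/def2-TZVP//B3LYP-D3(BJ)/def2-SVP gives a barrier, counted from the separated molecules, that is 3.5 kcal/mol higher, in electronic energy in the gas phase. For the fourth, with B3LYP-D3(BJ)/def2-SVP as the reference, ωB97X-D/def2-SVP//B3LYP-D3(BJ)/def2-SVP gives a barrier, counted from the separated molecules, that is 1.5 kcal/mol higher, in electronic energy in the gas phase.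

Now the barriers themselves, in the same order of levels. The barrier in electronic energy above the separated molecules in the gas phase, always with the saddle point and the minima on both sides as optimised at B3LYP-D3(BJ)/def2-SVP, comes to 3.9 kcal/mol at B3LYP-D3(BJ)/def2-SVP, 2.6 kcal/mol at PBE0-D3(BJ)/def2-SVP, 5.4 kcal/mol at PBE0-D3(BJ)/def2-TZVP, 7.4 kcal/mol at ωB97M-V/def2-TZVP and 5.4 kcal/mol at ωB97X-D/def2-SVP.

Then the two ends of the step, level by level, with the geometry's own level in front. The drawn change comes to a -51.5 kcal/mol reaction energy between the separate, relaxed molecules of the two sides, in electronic energy at B3LYP-D3(BJ)/def2-SVP in the gas phase. At the first single point the figure is a -61.3 kcal/mol reaction energy between the separate, relaxed molecules of the two sides, in electronic energy at PBE0-D3(BJ)/def2-SVP//B3LYP-D3(BJ)/def2-SVP in the gas phase. The second single point has a -56.4 kcal/mol reaction energy between the separate, relaxed molecules of the two sides, in electronic energy at PBE0-D3(BJ)/def2-TZVP//B3LYP-D3(BJ)/def2-SVP in the gas phase. The third has a -59.7 kcal/mol reaction energy between the separate, relaxed molecules of the two sides, in electronic energy at ωB97M-V/def2-TZVP//B3LYP-D3(BJ)/def2-SVP in the gas phase. The fourth has a -63.0 kcal/mol reaction energy between the separate, relaxed molecules of the two sides, in electronic energy at ωB97X-D/def2-SVP//B3LYP-D3(BJ)/def2-SVP in the gas phase.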